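The ring of six reacting atoms at the saddle point of `CC(C)/[CH:8]=[CH:5]/[CH2:3][O:1][C:6]#[N:7]>>CC(C)[C@@H:8]([CH:5]=[CH2:3])[N:7]=[C:6]=[O:1]` runs through O1, C3, C5, C8, N7 and C6, and closes back on O1. As drawn, from left to right, this step is a [3,3]-sigmatropic rearrangement of an allylic cyanate or thiocyanate to an isocyanate or isothiocyanate.

The reactant is `CC(C)/[CH:8]=[CH:5]/[CH2:3][O:1][C:6]#[N:7]`. In its cyano group, C6 is triple-bonded to N7, and N7 carries no other atom. C6 is joined by a single bond to O1, O1 by a single bond to the methylene carbon C3, and C3 by a single bond to C5. C5 and C8 share the carbon-carbon double bond, which is drawn trans, with C3 on one side and the isopropyl group on the other.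

The product is `CC(C)[C@@H:8]([CH:5]=[CH2:3])[N:7]=[C:6]=[O:1]`. Here N7 is bonded to C8 and double-bonded to C6, and C6 is double-bonded to O1, which gives an isocyanate group with O1 at its terminus. C5 and C3 now form a vinyl group with C3 as its methylene end, and that vinyl group sits on C8.

One bond forms and one breaks: the new bond is N7-C8, and O1-C3 is lost. The other four bonds of the ring change their order. C6-O1 rises to a double bond, and C3-C5 rises to a double bond. N7-C6 drops to a double bond, and C5-C8 drops to a single bond. The attachment of the heteroatom chain to the carbon skeleton thus moves from oxygen on C3 to nitrogen on C8.

The reacting atoms bear few groups. C3 carries two hydrogens, C5 one hydrogen, and C8 one hydrogen and the isopropyl group, whose central carbon holds two methyl groups and stands next to C5 by way of C8. C6, O1 and N7 carry no substituent at all. C8 is trigonal in the reactant; in the product it holds four different groups (hydrogen, isopropyl, vinyl and isocyanate) and is a stereocentre, drawn with one defined configuration.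

A bond's progress is the share made of its change in Wiberg bond order from end to end of the path; the energies, electronic, in the gas phase, at B3LYP-D3(BJ)/def2-SVP, count from the minimum at the reactant end of the path. The step has a barrier of 13.1 kcal/mol and a reaction energy of -29.3 kcal/mol. The saddle point in numbers: N7-C8 2.49 Å (bond order 0.16) and O1-C3 2.05 Å (bond order 0.33). There the two forming and breaking bonds have come 39% of their way on the mean; in its class, 162 steps computed alike, the median is 38% and eight of ten lie between 34% and 41%: this step lies inside that span. Cut in two at their median reaction energy, -29.8 kcal/mol, these steps part so: the more downhill half has its saddle points at a median of 36%, the other half at 40%: in this class the bonds have come less far at the saddle points of the more downhill steps; this step is of the less downhill half. Three classes computed alike, in the order of their median reaction energies, each with that median and with the median of how far the bonds have come at its saddle points: a 1,3-dipolar cycloaddition of a nitrile oxide to an alkene, 1,461 steps: -34.6 kcal/mol, 26%; this step's class, 162 steps: -29.8 kcal/mol, 38%; a 1,5-shift of an acyl group between the two oxygens of an enol ester of a 1,3-dicarbonyl compound, 73 steps: +0.3 kcal/mol, 50%. In this step's class the bonds have come within 4 points of the class's median in eight of ten or more of the steps: so much to allow for on a next step of the class; less far the more downhill that next step is. At the more reliable ωB97M-V/def2-TZVP the median reaction energy for the 1,3-dipolar cycloaddition of a nitrile oxide to an alkene would be about -45 kcal/mol in place of -34.6 kcal/mol.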